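`C[C:7](=[O:3])[C:8](C(F)F)=[C:6]=[O:5].CS(=O)(=O)/[N:9]=[CH:2]/C>>CS(=O)(=O)[N:9]1[C:6](=[O:5])[C:8](C(F)F)=[C:7](C)[O:3][C@@H:2]1C`

`CC[C:8](=[C:6]=[O:5])[C:7](C)=[O:3].CS(=O)(=O)/[N:9]=[CH:2]/C>>CC[C:8]1=[C:7](C)[O:3][C@@H:2](C)[N:9](S(C)(=O)=O)[C:6]1=[O:5]`

One class holds both reactions shown: taken from left to right as drawn, either one is a [4+2] cycloaddition of an alpha-oxoketene with an imine to a 2,3-dihydro-1,3-oxazin-4-one.

The difluoromethyl member carries a difluoromethyl group on C8 where the ethyl member carries an ethyl group, and that is the whole change between the two drawings, apart from the products' opposite configurations at C2, which are arbitrary, since each reaction gives both enantiomers. On the left-hand side of each reaction stand two separate molecules. One is the oxoketene: C8 is bonded to the ketene carbon C6, which carries O5, and to the ketone carbon C7, which carries O3 and a methyl group. The other is the imine, with N9 double-bonded to C2, a methylsulfonyl group on N9 and a methyl group on C2. On the right-hand side of each reaction stands one molecule with a ring of six atoms: O3, C2, N9, C6, C8 and C7. The new bonds are O3-C2 and C6-N9, and they close that ring. No pair of bonded atoms comes apart. C7-C8 rises to a double bond, while O3-C7, C8-C6 and C2-N9 each drops to a single bond. On the left-hand side the changed group sits on C8, the atom between C6 and C7, so it stands on an atom whose bonds change and next to C6, one end of a new bond. The other new bond lies further off, with C7 between C8 and O3. On the right-hand side the group sits on the same atom, now a ring atom double-bonded to C7 and singly bonded to C6.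

The four reaction energies are computed at B3LYP-D3(BJ)/def2-SVP for the gas phase; one definition serves both members: right-hand side less left-hand side, taken between the separate, relaxed molecules of the two sides; reactants and products keep the structures optimised at B3LYP-D3(BJ)/def2-SVP, where their harmonic frequencies are computed as well; lower means more negative or less positive, and a lower member is named only where the two differ by more than 1.0 kcal/mol; zero-point correction means adding, for each molecule, the energy that its harmonic vibrations keep at absolute zero.

The difluoromethyl member has a reaction energy of -41.9 kcal/mol in electronic energy, the ethyl member one of -39.8 kcal/mol: the difluoromethyl member is lower in reaction energy by 2.1 kcal/mol.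

In the zero-point-corrected energy the difluoromethyl member shows a reaction energy of -36.6 kcal/mol, the ethyl member one of -34.6 kcal/mol; the difference comes to 2.0 kcal/mol, and the lower value belongs to the difluoromethyl member.

Subtracting the difluoromethyl member's reaction energy from the ethyl member's gives the energy of a formal exchange: the ethyl member's reaction forwards, the difluoromethyl member's backwards.

From electronic energy to the zero-point-corrected energy, +5.3 kcal/mol is the shift of the difluoromethyl member's reaction energy and +5.2 kcal/mol that of the ethyl member's; that takes the difference from +2.1 kcal/mol to +2.0 kcal/mol: a change of 0.1 kcal/mol.

For 40 pairs from 35 reactions of the class, signs aside, the median is 5.2 kcal/mol for a reaction energy's shift and 0.2 kcal/mol for a difference's change, and 0.4 kcal/mol bounds the change in eight pairs out of ten; a lower member is named in electronic energy in 29 pairs; in the zero-point-corrected energy that member stays lower in 29, gives way in none, and the call is too close in none; that count includes this pair.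

For one more pair from the class, carry the difference in electronic energy over unchanged; eight times out of ten the difference in the zero-point-corrected energy lies within 0.4 kcal/mol of that; the ranking is kept in 29 of 29 ranked pairs; the 0.2 kcal/mol of a difference compares with 5.2 kcal/mol for a reaction energy on its own: at least double; the accuracy of the harmonic treatment is not what these counts test.

Held against that rule, this pair's difference changes by 0.1 kcal/mol, within the rule's 0.4 kcal/mol; the difluoromethyl member stays the lower member, in electronic energy and in the zero-point-corrected energy.

How often such an estimate holds was counted on some computed cases of the class; for further cases it may hold less often.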